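On seeing `[H]/[N:2]=[NH+:8]\[C-:4](C)O` beside `C[CH3:1]`, the forecaster thought of a dipole adding across a carbon-hydrogen bond of an alkane. What the drawn structures show is this. In the reactants, C4 carries a formal negative charge, a methyl group and a hydroxyl group, and N8 next to it carries the positive charge. In the product `C[CH2:1][C:4](C)(O)[NH:8][NH2:2]` no formal charges remain. Between the two pictures, C4-C1 forms, N2-H1 forms and C1-H1 breaks. At the saddle point the reacting atoms C4, N8, N2, H1 and C1 make a ring of five atoms.

The forecaster reasoned that a saturated product without separated charges should make the step strongly downhill. It reasoned that this would place the transition state toward the reactant side. The forecaster argued that the bond to be broken was unactivated and nonpolar, so that both partners would need to distort considerably. The barrier was therefore expected to stay considerable despite the driving force. The forecaster judged the size of the barrier from what it thought comparable additions would cost.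

For the geometry, the forecaster pictured H1 roughly in mid-transfer between C1 and N2. It expected the breaking bond to be stretched by less than the forming bond would remain above its final length. The forecaster thought that the carbon-carbon contact would still be distant. The forecaster concluded from these lengths and from the driving force that the transition state would be early.

The energies are electronic energies at B3LYP-D3/TZVP in the gas phase, each side as the set optimised it, each molecule on its own: the energies and the saddle point come from the RGD1 data set, which assigned the saddle point to this reaction with a trained classifier and reports no path followed from it at a DFT level. Ours are the bond orders (Wiberg, IAO basis) and the IAO charges, at B3LYP-D3(BJ)/def2-SVP on the set's geometries.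

Take the hydrogen and its new partner to begin with. The optimised saddle point has N2-H1 measuring 1.24 Å at the transition state. On this nitrogen-hydrogen distance, the forecast of 1.37 Å for N2-H1 came out 0.13 Å too long, which counts as a hit. The bond that ethane gives up comes next, and the same structure shows C1-H1 measuring 1.49 Å. The forecast of 1.30 Å for C1-H1 came out 0.19 Å too short. The carbon-carbon contact appears as C4-C1 measuring 2.57 Å.

The bond orders say how much of each change is present in this one picture. For the two bonds to hydrogen, N2-H1 has made 58% of its change in bond order, and C1-H1 has made 58% of its change in bond order. For the carbon-carbon bond, C4-C1 has made 30% of its change in bond order. On average the three forming and breaking bonds stand at 49% of their change in bond order. As to where the saddle point stands between the two sides, the blind forecast that the transition state would be early does not hold: the transition state is central.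

Now the energies. The calculation gives a reaction energy of -32.2 kcal/mol. The way back from the hydrazine has a reverse barrier of 67.8 kcal/mol above the product. In the forward direction the data set has a barrier above the separate reactants that comes to 35.6 kcal/mol. For this height, the blind forecast of 33.0 kcal/mol for the barrier came out 2.6 kcal/mol too low.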